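Task: follow the step drawn below from the reactant end of its path to the product end, and state where the transition state lies and how high the barrier is.

The step as drawn is `CO[C:7](C(=[OH+])[C:5](C)=[CH2:4])=[CH2:6]>>CO[C:7]1=C(O)[C+:5](C)[CH2:4][CH2:6]1`.

Take the reactant end, with the open chain `CO[C:7](C(=[OH+])[C:5](C)=[CH2:4])=[CH2:6]`. Its carbon backbone runs C4, C5, an unlabelled central carbon, C7, C6. The central carbon is double-bonded to an oxygen that bears a hydrogen and the formal positive charge. C5 carries a methyl group and a double bond to the methylene end C4. C7 carries a methoxy group and a double bond to the methylene end C6. The two methylene ends stand unbonded in the drawing of the reactant.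

Now the other side, `CO[C:7]1=C(O)[C+:5](C)[CH2:4][CH2:6]1`. This species holds a five-membered ring. One bond forms, C4-C6, and it closes that ring. C4-C5 drops to a single bond. C7-C6 drops to a single bond. The formal positive charge is drawn on C5, the oxygen is drawn as a hydroxy group on the central carbon, and that central carbon is double-bonded to C7. C7 keeps its methoxy group. C5 and C7 are each joined to the central carbon on both sides of the drawing.

As drawn, from left to right, this step is a Nazarov cyclisation.

Unless something else is named, an energy here is an electronic energy at B3LYP-D3(BJ)/def2-SVP in the gas phase, and a barrier is counted from the minimum at the reactant end of the path. Bond orders are Wiberg bond orders in the IAO basis. The path has a single stage.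

The bond to watch is C4-C6, between the two methylene ends. 25% into the stretch of the path in which the bonds change, the electronic energy at B3LYP-D3(BJ)/def2-SVP in the gas phase stands at 10.6 kcal/mol above the minimum at the reactant end of the path; C4-C6 is 2.50 Å long (bond order 0.20).

Where does the transition state lie? The transition state lies at 43% of the stretch of the path in which the bonds change.

How far has the bond change come at the transition state? Judged by how far the bond change has come at the transition state, 34% (under 40% early, over 60% late), the transition state is early; the per cent of the stretch says where it lies on the way, which is another measure.

How high is the barrier? The calculation gives a barrier of 12.9 kcal/mol in electronic energy above the minimum at the reactant end of the path at B3LYP-D3(BJ)/def2-SVP in the gas phase. Beside it stands a barrier of 13.6 kcal/mol in electronic energy above the minimum at the reactant end of the path at ωB97M-V/def2-TZVP//B3LYP-D3(BJ)/def2-SVP in the gas phase.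

Next look at C4-C6 once more. 49% into the stretch of the path in which the bonds change, the electronic energy at B3LYP-D3(BJ)/def2-SVP in the gas phase stands at 12.5 kcal/mol above the minimum at the reactant end of the path; C4-C6 is 2.23 Å long (bond order 0.46).

At 49% of that stretch the path is not yet at its end: the energy there lies 39.6 kcal/mol above the minimum at the product end of the path. The step has a reaction energy in electronic energy between the minima at the two ends of the path at B3LYP-D3(BJ)/def2-SVP in the gas phase that comes to -27.1 kcal/mol.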